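The question is which bonds the step `O=[C:3]=[C:6](Cl)Cl.C[C:1]#[CH:7]>>C[C:1]1=[CH:7][C:6](Cl)(Cl)[C:3]1=O` makes and breaks, atom by atom. As drawn, from left to right, this step is a [2+2] cycloaddition of a ketene with an alkyne to a cyclobutenone. Two bonds form, C6-C7 and C3-C1, and none breaks. In the ketene `O=[C:3]=[C:6](Cl)Cl`, C3 is double-bonded to the oxygen and to C6, and C6 bears two chlorine atoms. The alkyne `[CH:7]#[C:1]C` is a three-carbon chain: C1 carries a methyl group, C7 carries a hydrogen, and C1-C7 is the triple bond. C6-C3 drops to a single bond. C1-C7 drops to a double bond. The product `C[C:1]1=[CH:7][C:6](Cl)(Cl)[C:3]1=O` has a four-membered ring of C1, C7, C6 and C3. In it the methyl group stands on C1, next to the carbonyl carbon C3, and the hydrogen stands on C7, next to C6 with its two chlorine atoms. Each reaction energy is taken between the separate, relaxed molecules of the two sides; electronic energies in the gas phase are used throughout; the two levels differ in how the energy is computed, not in the structures: the geometries are those of B3LYP-D3(BJ)/def2-SVP. This step's reaction energy is -51.8 kcal/mol at B3LYP/def2-SVP and -57.0 kcal/mol at B3LYP-D3(BJ)/def2-SVP, a shift of -5.2 kcal/mol. Among the 76 steps counted for this class, the shift has its median at -5.5 kcal/mol; -7.5 kcal/mol to -4.1 kcal/mol holds eight of ten; among those counted, this step lies inside that span. With a further step of this class in hand, its reaction energy at B3LYP/def2-SVP less 5.5 kcal/mol stands for the one at B3LYP-D3(BJ)/def2-SVP, allowing 2.0 kcal/mol, that span's farthest reach from its median; such a margin covers the move from one level to the other and says nothing of the error left at the second. This step by the rule: -51.8 kcal/mol less 5.5 kcal/mol comes to -57.3 kcal/mol; the value computed at B3LYP-D3(BJ)/def2-SVP is -57.0 kcal/mol, 0.3 kcal/mol away, inside the margin.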